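To get from left to right in `Br[C:7]#[N+:5][O-:8].O=C1C=C(Br)C(=O)[CH:9]=[CH:3]1>>O=C1C=C(Br)C(=O)[C@@H:9]2[C:7](Br)=[N:5][O:8][C@H:3]12`, C7-C9 and O8-C3 have to be made, two new bonds between the two molecules. As drawn, from left to right, this step is a 1,3-dipolar cycloaddition of a nitrile oxide to an alkene. Nothing has to be broken outright: C7-N5 and C9-C3 are both multiple bonds on the left, and each keeps its two atoms joined on the right.

The molecule on the left, `[O-:8][N+:5]#[C:7]Br`, is bromonitrile oxide. C7 carries a bromine and is triply bonded to N5. N5 bears a formal plus charge and is joined to O8, which bears a formal minus charge.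

Its partner, `O=C1[CH:3]=[CH:9]C(=O)C(Br)=C1`, is a bromobenzoquinone: a six-membered ring of carbon with two carbonyl groups across from one another and two ring double bonds. One of those double bonds carries the bromine and stays as it is. The other is C9-C3, where each carbon bears one hydrogen and is bonded to a carbonyl carbon. The two ends differ as drawn. The carbonyl carbon beside C9 has the bromine-bearing carbon as its other ring neighbour, and the carbonyl carbon beside C3 has a hydrogen-bearing ring carbon.

In the product, a new ring closes through C3, O8, N5, C7 and C9, and it shares C9-C3 with the six-membered ring. C9-C3 drops to a single bond, and C7-N5 is drawn as a double bond. C7 keeps its bromine, C3 bears O8 and its hydrogen, C9 bears C7 and its hydrogen, and the formal charges on N5 and O8 are gone.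

Barriers from the separated molecules, in electronic energy, in the gas phase, on geometries optimised at B3LYP-D3(BJ)/def2-SVP. +2.4 kcal/mol: by so much this step's barrier moves from B3LYP-D3(BJ)/def2-SVP, 2.1 kcal/mol, to B3LYP-D3(BJ)/def2-TZVP, 4.5 kcal/mol. That move has a median of +2.9 kcal/mol in its class (1,453 steps computed alike) and runs from +2.1 kcal/mol to +4.0 kcal/mol in eight of ten: this step lies inside that span. The barrier at B3LYP-D3(BJ)/def2-SVP with the class's median added came within 1.1 kcal/mol of the barrier at B3LYP-D3(BJ)/def2-TZVP in eight of ten or more of these steps: allow for as much on a next step of the class. Held against this step: the sum, 5.0 kcal/mol, lies 0.5 kcal/mol from the barrier at B3LYP-D3(BJ)/def2-TZVP, 4.5 kcal/mol: inside the allowance.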